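I start with the drawing: `C[Si](C)(C)[N:8]=[N+:9]=[N-:7].C/[CH:5]=[CH:3]\CC#N>>C[Si](C)(C)[N:8]1[N:9]=[N:7][C@@H:5](C)[C@H:3]1CC#N`. The trimethylsilyl group sits directly on N8. N8 is an atom that gains a bond, to C3. C3 carries the cyanomethyl arm, C5 carries the methyl, and N7 is the terminal nitrogen that bonds to C5. The second azide is `[N-:7]=[N+:9]=[N:8]c1ccc(C(F)(F)F)cc1`. Here a 4-(trifluoromethyl)phenyl ring stands on N8, with the trifluoromethyl group at the opposite end of that ring. Both members share the alkene `C/[CH:5]=[CH:3]\CC#N`. Two bonds form, N8-C3 and N7-C5, and a ring of five atoms closes. One group changes, on a reacting atom. That is what I follow.

What should that do to the barrier? The forecaster reasoned that the trifluoromethyl group would lower the empty orbitals of the azide. It reasoned that this would make a stronger match with the filled orbital of the alkene. The forecaster expected the aryl ring to accept charge on N8 and N9. The forecaster reasoned that the silyl group would push electron density onto the azide and would weaken the empty-orbital interaction. The forecaster expected the aryl member to have the lower barrier, and it guessed a size for the gap.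

The setting, unless another is named: electronic energy, ωB97M-V/def2-TZVP//B3LYP-D3(BJ)/def2-SVP, the gas phase, with a barrier measured from the separated molecules. On direction, the blind forecast that the 4-(trifluoromethyl)phenyl member would have the lower barrier holds: the barrier in electronic energy above the separated molecules at ωB97M-V/def2-TZVP//B3LYP-D3(BJ)/def2-SVP in the gas phase for the trimethylsilyl member, 21.6 kcal/mol, is higher than that for the 4-(trifluoromethyl)phenyl member, 19.0 kcal/mol. As to the size of the gap, the blind forecast of 2.5 kcal/mol for the gap by which the 4-(trifluoromethyl)phenyl member would lie below the other, both barriers taken in electronic energy above the separated molecules at ωB97M-V/def2-TZVP//B3LYP-D3(BJ)/def2-SVP in the gas phase, came out 0.1 kcal/mol too small, which counts as a hit. With the ring on N8 in place of the silyl group, the calculation says that the barrier in electronic energy above the separated molecules at ωB97M-V/def2-TZVP//B3LYP-D3(BJ)/def2-SVP in the gas phase of the 4-(trifluoromethyl)phenyl member lies 2.6 kcal/mol below that of the trimethylsilyl member.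

Now I look inside the two transition states. By bond order is meant the Wiberg bond order in the IAO basis, by charge the IAO charge, at B3LYP-D3(BJ)/def2-SVP. The group stands on N8. The bond to ask about next is N8-C3. N8-C3 at the transition state of the trimethylsilyl member, 2.12 Å, is shorter than that bond at the transition state of the 4-(trifluoromethyl)phenyl member, 2.19 Å. I commit to that contrast and move on. The other new bond is N7-C5, at the far end of the azide. The two members are about the same in the N7-C5 distance, the charge on C3 and the charge on C5, all at the transition state. Each member also has its own pair of distances. In the trimethylsilyl member, N7-C5 at the transition state of the trimethylsilyl member, 2.05 Å, is shorter than N8-C3, 2.12 Å. In the 4-(trifluoromethyl)phenyl member, N8-C3 at the transition state of the 4-(trifluoromethyl)phenyl member, 2.19 Å, is longer than N7-C5, 2.07 Å.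

Where does each saddle point stand on the path? The transition state of the trimethylsilyl member is central, and the transition state of the 4-(trifluoromethyl)phenyl member is early.

The step ends at `C[C@@H]1N=NN([Si](C)(C)C)[C@@H]1CC#N` and `C[C@H]1N=NN(c2ccc(C(F)(F)F)cc2)[C@H]1CC#N`. The reaction energy in electronic energy between the separate, relaxed molecules of the two sides at ωB97M-V/def2-TZVP//B3LYP-D3(BJ)/def2-SVP in the gas phase for the 4-(trifluoromethyl)phenyl member, -32.2 kcal/mol, is lower than that for the trimethylsilyl member, -26.2 kcal/mol.

Now the two nitrogens that take the new bonds. N8 carries the group. The charge on N8 at the transition state of the 4-(trifluoromethyl)phenyl member, -0.19 e, is more positive than that at the transition state of the trimethylsilyl member, -0.44 e. N7 sits at the other end of the azide. The charge on N7 at the transition state of the trimethylsilyl member, -0.20 e, is more negative than that at the transition state of the 4-(trifluoromethyl)phenyl member, -0.14 e.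

Does the charge on N7 at the transition state go along with the barrier here?

In this pair the lower barrier in electronic energy above the separated molecules at ωB97M-V/def2-TZVP//B3LYP-D3(BJ)/def2-SVP in the gas phase goes with the less negative charge on N7 at the transition state.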